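`CC[C:3]#[N+:8][O-:9].O=C/[CH:2]=[CH:5]/Cl`

Notes on one change, read off the drawings first. Both reactions add the nitrile oxide `CC[C:3]#[N+:8][O-:9]` across an enal, with C3 bonding to C2 and O9 bonding to C5. Two bonds form, C2-C5 drops to a single bond, and C3-N8 drops to a double bond. C2 carries the aldehyde group in both. C5 carries the group that varies: chlorine in `O=C/[CH:2]=[CH:5]/Cl`, trifluoromethyl in `O=C/C=C/C(F)(F)F`. The change therefore sits directly on an atom that gains a bond.

From the structures one would expect the aldehyde to pull density out of the alkene, leaving the nitrile oxide to act as the nucleophile on the alkene's empty orbital. The forecaster reasoned that the trifluoromethyl group should lower that orbital through its carbon-fluorine bonds and reinforce the polarization from the aldehyde, though the second point is probably mistaken, since a pull from the other end of the alkene tends to oppose that polarization. The forecaster argued that chlorine would withdraw as well but that its lone pair would donate back into the alkene. That donation should give the enal a push-pull stabilization that would have to be given up at the transition state. The forecaster concluded that the trifluoromethyl member would have the lower barrier, and it guessed a size for the gap.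

For everything below, energies are given in electronic energy at ωB97M-V/def2-TZVP//B3LYP-D3(BJ)/def2-SVP in the gas phase, unless something else is named, and a barrier is counted from the separated molecules. Now the direction of the effect. The blind forecast that the trifluoromethyl member would have the lower barrier holds: the barrier in electronic energy above the separated molecules at ωB97M-V/def2-TZVP//B3LYP-D3(BJ)/def2-SVP in the gas phase for the chloro member, 10.3 kcal/mol, is higher than that for the trifluoromethyl member, 7.0 kcal/mol. As for the size, the blind forecast of 2.0 kcal/mol for the gap by which the trifluoromethyl member would lie below the other, both barriers taken in electronic energy above the separated molecules at ωB97M-V/def2-TZVP//B3LYP-D3(BJ)/def2-SVP in the gas phase, came out 1.3 kcal/mol too small, which counts as a hit. In the calculation, the barrier in electronic energy above the separated molecules at ωB97M-V/def2-TZVP//B3LYP-D3(BJ)/def2-SVP in the gas phase of the chloro member lies 3.3 kcal/mol above that of the trifluoromethyl member.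

Now the two transition states, bond by bond. For the atoms and bonds, the charges are IAO charges and the bond orders are of Wiberg's kind, in the IAO basis, at B3LYP-D3(BJ)/def2-SVP. The bond closing on the carbon with the varied group is O9-C5. The optimised chloro structure has O9-C5 measuring 2.18 Å at the transition state of the chloro member, and the trifluoromethyl one has O9-C5 measuring 2.15 Å at the transition state of the trifluoromethyl member. The other new bond is C3-C2, at the carbon with the aldehyde group. Here C3-C2 at the transition state of the chloro member, 2.17 Å, is shorter than that bond at the transition state of the trifluoromethyl member, 2.21 Å. Next, how evenly the two bonds come along. O9-C5 and C3-C2 are about equally far along at the transition state of the trifluoromethyl member.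

Back to the atom that carries the change: the charge on C5 at the transition state of the chloro member, -0.09 e, is more positive than that at the transition state of the trifluoromethyl member, -0.13 e. At the other reacting atoms, the two members are about the same in the charge on C3, the charge on O9 and the charge on C2, all at the transition state. On the position along the path, the transition state is early in both members. At the product end, the reaction energy in electronic energy between the separate, relaxed molecules of the two sides at ωB97M-V/def2-TZVP//B3LYP-D3(BJ)/def2-SVP in the gas phase for the trifluoromethyl member, -47.3 kcal/mol, and that for the chloro member, -46.9 kcal/mol, are about the same. For the two barriers at the level of the geometries, the barrier in electronic energy above the separated molecules at B3LYP-D3(BJ)/def2-SVP in the gas phase for the chloro member, 6.4 kcal/mol, is higher than that for the trifluoromethyl member, 2.8 kcal/mol.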